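The drawing, `CCC(=O)[C:1]#[N+:9][S-:7].C[C:8](C)=[N:6]C(F)(F)F>>CCC(=O)[C:1]1=[N:9][S:7][C:8](C)(C)[N:6]1C(F)(F)F`, puts a ketone carbonyl carrying an ethyl group right next to C1, and C1 is bonded to N9, which carries S7. In the other molecule a trifluoromethyl group sits on N6 and two methyl groups sit on C8. N9 bears a formal plus charge and S7 a formal minus charge; both are gone in the product. The step drawn here, read from left to right, is a 1,3-dipolar cycloaddition of a nitrile sulfide to an imine. Partner A is `CCC(=O)[C:1]#[N+:9][S-:7]`, which bears C1, S7 and N9, and partner B is `C[C:8](C)=[N:6]C(F)(F)F`, which bears N6 and C8.

Two bonds form, C1-N6 and S7-C8. N6-C8 drops to a single bond, and C1-N9 is drawn triple on the left and double on the right. The product is a five-membered ring. How far has each new bond come at the transition state, and has one of them moved ahead of the other? Does either partner hand electrons to the other? What does it cost to bend each partner into shape? How high is the climb, and where does the step end?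

The saddle point has lengths of 2.05 Å for C1-N6 and 2.68 Å for S7-C8 at the transition state. The ring closes with C1-N6 at 1.41 Å at the product end of the path and S7-C8 at 1.88 Å. To judge how far each bond has come, charges are IAO charges and bond orders are Wiberg bond orders in the IAO basis, at B3LYP-D3(BJ)/def2-SVP. The optimised structure shows C1-N6 with a bond order of 0.34 at the transition state and S7-C8 with a bond order of 0.28. Among the multiple bonds on the reacting atoms, the calculation has C1-N9 with a bond order of 2.13 and N6-C8 with a bond order of 1.52. C1-N6 stands at 31% of its change in bond order, and S7-C8 stands at 29% of its change in bond order. C1-N6 and S7-C8 are about equally far along at the transition state. The two forming bonds have made 30% of their change in bond order on average at the transition state, and the saddle point is early. On the matter of electrons, the saddle point carries a net charge of -0.01 e on partner A at the transition state and a net charge of 0.01 e on partner B at the transition state.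

For the energies, the level is ωB97X-D/def2-SVP//B3LYP-D3(BJ)/def2-SVP in the gas phase, the energies are given in enthalpy and a barrier is counted from the separated molecules, unless something else is named. On the cost of bending, the electronic distortion energy of partner B at B3LYP-D3(BJ)/def2-SVP in the gas phase, 5.3 kcal/mol, is smaller than that of partner A, 18.3 kcal/mol. Against that bill stands an electronic interaction energy of -23.1 kcal/mol between the two distorted partners at the transition state at B3LYP-D3(BJ)/def2-SVP in the gas phase. The climb comes out as a 4.7 kcal/mol barrier above the separated molecules, in enthalpy at ωB97X-D/def2-SVP//B3LYP-D3(BJ)/def2-SVP in the gas phase. The step ends with a -41.3 kcal/mol reaction energy between the separate, relaxed molecules of the two sides, in enthalpy at ωB97X-D/def2-SVP//B3LYP-D3(BJ)/def2-SVP in the gas phase.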